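In `CCC[C:9](=[C:4]=[O:1])[C:2](C)=[O:5].C[CH:10]=[O:8]>>CCC[C:9]1=[C:2](C)[O:5][C@H:10](C)[O:8][C:4]1=[O:1]`, which bonds have to be made and broken, and do O5-C10 and C4-O8 both belong among them?

As drawn, from left to right, this step is a [4+2] cycloaddition of an alpha-oxoketene with a carbonyl compound to a 1,3-dioxin-4-one.

Two bonds form, O5-C10 and C4-O8. Now the partners that carry these atoms. `CCC[C:9](=[C:4]=[O:1])[C:2](C)=[O:5]` is the alpha-oxoketene: C4 is the ketene carbon, double-bonded to both O1 and C9. C9 also carries a propyl chain and a single bond to C2, the carbonyl carbon of an acetyl group, whose oxygen is O5. `C[CH:10]=[O:8]` is acetaldehyde: C10 bears a hydrogen and a methyl group and is double-bonded to O8. As drawn, the step breaks no bond outright. O5-C2 drops to a single bond, and so do C9-C4 and C10-O8, while C2-C9 rises to a double bond. New in `CCC[C:9]1=[C:2](C)[O:5][C@H:10](C)[O:8][C:4]1=[O:1]` is a six-membered ring of O5, C10, O8, C4, C9 and C2. C10 is now a stereocentre bearing two ring oxygens, its hydrogen and its methyl group, and C4 bears O8 beside its double bond to O1.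

In this class two molecules meet at the saddle point; level, geometries and harmonic frequencies: B3LYP-D3(BJ)/def2-SVP, gas phase; both barriers count from the separated molecules. To the electronic barrier is added the change in zero-point energy, the energy that a molecule's vibrations keep even at absolute zero. For this step the calculation gives 3.5 kcal/mol in electronic energy and 5.4 kcal/mol with zero-point energy: its correction is +1.9 kcal/mol. +1.9 kcal/mol is the median correction over 86 of the class's steps, and +1.5 kcal/mol to +2.5 kcal/mol holds four in five of them; the step told here lies inside that range. The rule to carry over: electronic barrier plus 1.9 kcal/mol gives the barrier with zero-point energy, within 0.6 kcal/mol for at least four in five counted steps. Checked on this step itself: 5.4 kcal/mol from the rule, 5.4 kcal/mol from the calculation, a distance of 0.0 kcal/mol, inside the margin.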